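`[CH:2]#[N+:8][CH2-:4].C/[CH:1]=[CH:3]/C1OCCO1`

Start with what sits around the reacting atoms. On the small partner, C2 carries a lone hydrogen and is triple-bonded to N8, which bears a positive formal charge. N8 is joined to C4, a methylene end with a negative formal charge. On the alkene, C1 and C3 are the two carbons of the double bond, drawn trans. C1 bears a methyl group, and C3 bears a dioxolane ring through its acetal carbon.

Drawn out, the reaction is `[CH:2]#[N+:8][CH2-:4].C/[CH:1]=[CH:3]/C1OCCO1>>C[C@@H:1]1[CH:2]=[N:8][CH2:4][C@H:3]1C1OCCO1`.

As drawn, from left to right, this step is a 1,3-dipolar cycloaddition of a nitrile ylide to an alkene.

Two bonds form, C2-C1 and C4-C3, and C1-C3 drops to a single bond. The product is drawn with a new five-membered ring that holds a carbon-nitrogen double bond.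

What would a chemist make of this before any calculation? The forecaster reasoned that the ylide carried nothing to spread out its charge and should be eager to react. It judged that neither alkene group would conjugate with the double bond. It reasoned that those two groups and the need to bend the linear dipole should add to the barrier of an unsubstituted alkene. The forecaster argued that two pi bonds would give way to two new single bonds, and that the charge-separated dipole would be consumed. Both changes should pull the reaction energy well below zero.

So which number do I write beside this step in my notebook? One saddle point can carry several barrier numbers, all of them correct, so I want to walk through them in turn.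

As for the energies, what follows is electronic energy at ωB97M-V/def2-TZVP on geometries from B3LYP-D3(BJ)/def2-SVP in the gas phase, with each barrier counted from the separated molecules, wherever nothing else is named.

The calculation starts us off with a barrier that comes to 6.7 kcal/mol in electronic energy above the separated molecules at ωB97M-V/def2-TZVP//B3LYP-D3(BJ)/def2-SVP in the gas phase.

The blind forecast of 8.0 kcal/mol for the barrier in electronic energy above the separated molecules at ωB97M-V/def2-TZVP//B3LYP-D3(BJ)/def2-SVP in the gas phase lies 1.3 kcal/mol over the calculated value and counts as a hit.

Next comes a barrier that comes to 7.9 kcal/mol in electronic energy with zero-point energy above the separated molecules at ωB97M-V/def2-TZVP//B3LYP-D3(BJ)/def2-SVP in the gas phase.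

The enthalpy of activation is the heat content of the saddle point minus that of the starting molecules, with vibrational and thermal motion counted in. Here the saddle point stands at a barrier that comes to 7.3 kcal/mol in enthalpy above the separated molecules at ωB97M-V/def2-TZVP//B3LYP-D3(BJ)/def2-SVP in the gas phase.

The turn to free energy brings a barrier that comes to 19.6 kcal/mol in free energy (harmonic, 1 atm) above the separated molecules at ωB97M-V/def2-TZVP//B3LYP-D3(BJ)/def2-SVP in the gas phase.

A different handling of the low modes gives a barrier that comes to 20.1 kcal/mol in free energy (low modes after Grimme, 1 atm) above the separated molecules at ωB97M-V/def2-TZVP//B3LYP-D3(BJ)/def2-SVP in the gas phase.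

The standard state is the final choice, with a barrier that comes to 17.7 kcal/mol in free energy (harmonic, 1 M) above the separated molecules at ωB97M-V/def2-TZVP//B3LYP-D3(BJ)/def2-SVP in the gas phase and a barrier that comes to 18.2 kcal/mol in free energy (low modes after Grimme, 1 M) above the separated molecules at ωB97M-V/def2-TZVP//B3LYP-D3(BJ)/def2-SVP in the gas phase.

Now to where the step leads. The path delivers a -72.5 kcal/mol reaction energy in electronic energy between the minima at the two ends of the path at ωB97M-V/def2-TZVP//B3LYP-D3(BJ)/def2-SVP in the gas phase. The geometry level shows a -65.4 kcal/mol reaction energy in electronic energy between the minima at the two ends of the path at B3LYP-D3(BJ)/def2-SVP in the gas phase. The step also comes with a -78.0 kcal/mol reaction energy in electronic energy between the separate, relaxed molecules of the two sides at ωB97M-V/def2-TZVP//B3LYP-D3(BJ)/def2-SVP in the gas phase.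

The blind forecast of -58.0 kcal/mol for the reaction energy in electronic energy between the separate, relaxed molecules of the two sides at ωB97M-V/def2-TZVP//B3LYP-D3(BJ)/def2-SVP in the gas phase lies 20.0 kcal/mol over the calculated value.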